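`CS[C:3]1=[CH:5][C@H:6]2[CH:7]=[CH:8][C@:9]1(C)[O:11][C:2]2=O`

C3 bears a methylthio group and C9 bears a methyl group in the reaction as drawn: `CS[C:3]1=[CH:5][C@H:6]2[CH:7]=[CH:8][C@:9]1(C)[O:11][C:2]2=O>>CS[c:3]1[c:9](C)[cH:8][cH:7][cH:6][cH:5]1.O=[C:2]=[O:11]`. As drawn, from left to right, this step is a retro-Diels-Alder loss of carbon dioxide from the bicyclic adduct of a 2-pyrone and an alkyne.

What is the reactant? It is a bicycle with C6 and C9 as its bridgeheads. Three bridges of two atoms each join them: C5 and C3, with a double bond between them; C7 and C8, with the second double bond; and C2 and O11, the lactone bridge, in which C2 is a carbonyl carbon. The six carbons C3, C5, C6, C7, C8 and C9 form a six-membered ring, and C6 and C9 are the two stereocentres as drawn.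

What stands at the bridgeheads? C6 is bonded to C2, C5, C7 and a hydrogen. C9 is bonded to O11, C3, C8 and its methyl group, and it carries no hydrogen. C3 and C9 are directly bonded, so the methylthio and methyl groups stand on neighbouring carbons.

Which bonds are cut? Two bonds break: C6-C2 and C9-O11. Each joins the lactone bridge to a bridgehead. No new bond forms between atoms that were apart in the reactant.

What happens to the bonds that remain? O11-C2 rises to a double bond. Within the six-membered ring, C6-C7, C6-C5, C8-C9 and C9-C3 gain double-bond character, and C7-C8 and C5-C3, double bonds as drawn in the reactant, give up double-bond character.

What is new in the products? The six-membered ring is now a benzene ring, with the methylthio group on C3 and the methyl group on C9. The lactone bridge has become carbon dioxide, in which C2 bears O11 and the former carbonyl oxygen.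

B3LYP-D3(BJ)/def2-SVP for energies, geometries and harmonic frequencies alike, an ideal gas at 298.15 K and 1 atm; in this class one molecule passes through the saddle point, and barriers count from the reactant at its lowest located minimum. A Gibbs free energy of activation adds to the electronic barrier the changes in zero-point energy, thermal enthalpy and, times minus the temperature, entropy. In electronic energy 14.0 kcal/mol, in free energy 11.9 kcal/mol: this reaction's correction comes to -2.1 kcal/mol. The entropy term alone comes to -0.6 kcal/mol: a single molecule keeps its translation and nearly all its rotation on the way to the saddle point. In the 163 reactions counted for this class the median correction is -1.9 kcal/mol, four in five from -2.2 kcal/mol to -1.5 kcal/mol; here it lies inside that range. Taking 1.9 kcal/mol off the electronic barrier of each of these reactions gave the one in free energy to within 0.4 kcal/mol in at least four cases in five: the margin to keep. 14.0 kcal/mol less 1.9 kcal/mol leaves 12.1 kcal/mol; computed: 11.9 kcal/mol; the gap, 0.2 kcal/mol, lies inside the margin.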